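`CCC/[C:1](C)=[S+:4]/[O-:9].OC[C:6]#[CH:2]`

Notes to self: one saddle point, several barriers.

The ring where the bonds change has five atoms, C1, S4 and O9 of the sulfine and C2 and C6 of the alkyne, in `CCC/[C:1](C)=[S+:4]/[O-:9].OC[C:6]#[CH:2]>>CCC[C@:1]1(C)[S:4][O:9][CH:2]=[C:6]1CO`. C1 carries a propyl and a methyl group; C6 carries the hydroxymethyl group and C2 its hydrogen. Reading the drawing: C1-C6 forms, O9-C2 forms, and C1-S4 drops to a single bond. The formal charges on S4 and O9 are gone on the right-hand side, and C2 and C6 end up joined by a double bond where the alkyne had a triple one.

The step drawn here, read from left to right, is a 1,3-dipolar cycloaddition of a sulfine (a thiocarbonyl oxide) to an alkyne. This sulfine has two forms, and this step starts from the one with the larger group on carbon across from the oxygen; its barrier and reaction energy count from that form alone.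

Things to pin down: how high is the barrier of this step, from which starting point is it counted, what happens to the number when the level changes on the same structures, and what happens when a continuum solvent comes in?

Unless something else is named, barriers are counted from the separated molecules and given in electronic energy, in the gas phase, at ωB97M-V/def2-TZVP//B3LYP-D3(BJ)/def2-SVP. On that convention the calculation gives a 25.0 kcal/mol barrier at ωB97M-V/def2-TZVP//B3LYP-D3(BJ)/def2-SVP in the gas phase, in electronic energy, above the separated molecules.

Now the starting point. The two partners also form a complex, and that minimum at the reactant end of the path is a zero of its own. From it, the same saddle point has a 29.1 kcal/mol barrier at ωB97M-V/def2-TZVP//B3LYP-D3(BJ)/def2-SVP in the gas phase, in electronic energy, above the complex of the two partners. The gap between the two zeros also has a number at the level of the geometries. Counted from the complex of the two partners the barrier in electronic energy at B3LYP-D3(BJ)/def2-SVP in the gas phase is 6.6 kcal/mol higher than counted from the separated molecules. One caution: in a basis of this size each partner borrows the other's basis functions once the two are close, which lowers the complex and the transition state by a few kcal/mol against the separated molecules (basis-set superposition).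

Next the level, with the structures held fixed. What does each method give? Level after level on the same structures (the saddle point and the minima on both sides, from B3LYP-D3(BJ)/def2-SVP), the barrier in electronic energy above the separated molecules in the gas phase reads 15.2 kcal/mol at B3LYP-D3(BJ)/def2-SVP, 14.5 kcal/mol at B3LYP-D3(BJ)/6-31G(d), 22.3 kcal/mol at ωB97X-D/6-311+G(d,p), 27.7 kcal/mol at ωB97X-D/def2-TZVP and 25.0 kcal/mol at ωB97M-V/def2-TZVP.

Each of these can also be set against the level of the geometries, one at a time. Starting with the other double-zeta-sized entry in the row, set against B3LYP-D3(BJ)/def2-SVP, B3LYP-D3(BJ)/6-31G(d)//B3LYP-D3(BJ)/def2-SVP moves the barrier, counted from the separated molecules, by 0.7 kcal/mol: the two values count as about the same; both barriers are in electronic energy in the gas phase. Next in the row, set against B3LYP-D3(BJ)/def2-SVP, ωB97X-D/6-311+G(d,p)//B3LYP-D3(BJ)/def2-SVP raises the barrier, counted from the separated molecules, by 7.1 kcal/mol; both barriers are in electronic energy in the gas phase. Then, set against B3LYP-D3(BJ)/def2-SVP, ωB97X-D/def2-TZVP//B3LYP-D3(BJ)/def2-SVP raises the barrier, counted from the separated molecules, by 12.5 kcal/mol; both barriers are in electronic energy in the gas phase.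

The medium comes last: two solvents, two continuum models each. For the first solvent, going from the gas phase to a conductor-like polarizable continuum model of acetonitrile at B3LYP-D3(BJ)/def2-SVP, in electronic energy, raises the barrier, counted from the separated molecules, by 3.0 kcal/mol, and going from the gas phase to the SMD (solvation model based on density) continuum model of acetonitrile at B3LYP-D3(BJ)/def2-SVP, in electronic energy, raises the barrier, counted from the separated molecules, by 2.6 kcal/mol. For the second solvent, going from the gas phase to a conductor-like polarizable continuum model of toluene at B3LYP-D3(BJ)/def2-SVP, in electronic energy, raises the barrier, counted from the separated molecules, by 1.7 kcal/mol, and going from the gas phase to the SMD (solvation model based on density) continuum model of toluene at B3LYP-D3(BJ)/def2-SVP, in electronic energy, raises the barrier, counted from the separated molecules, by 1.8 kcal/mol.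

Where does the step lead? To the closed five-membered ring of `CCC[C@]1(C)SOC=C1CO`. The step has a -42.9 kcal/mol reaction energy at ωB97M-V/def2-TZVP//B3LYP-D3(BJ)/def2-SVP in the gas phase, in electronic energy, between the minima at the two ends of the path. It also has a -52.4 kcal/mol reaction energy at B3LYP-D3(BJ)/def2-SVP in the gas phase, in electronic energy, between the minima at the two ends of the path.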